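`c1ccc([CH2:6][S:9][S@@:7](c2ccco2)=[O:4])cc1`

The reacting atoms lie in a short chain: C6 carries a phenyl ring and the hydrogen H6 and is bonded to S9, S9 is bonded to S7, and S7 bears the furan ring and the doubly bonded O4. The reaction as drawn is `c1ccc([CH2:6][S:9][S@@:7](c2ccco2)=[O:4])cc1>>c1coc([S:7][OH:4])c1.c1ccc([CH:6]=[S:9])cc1`. As drawn, from left to right, this step is a syn elimination of a thiosulfinate over five centres, giving a thiocarbonyl compound and a sulfenic acid. H6-O4 forms. H6-C6 breaks, and S9-S7 breaks. C6-S9 rises to a double bond, and S7-O4 drops to a single bond. At the transition state, the reacting atoms form a ring of five atoms. How high does this saddle point stand? What number does the barrier take in each kind of energy, and from which minimum is it counted? Where does the step end?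

Throughout, energies are given in electronic energy at ωB97M-V/def2-TZVP//B3LYP-D3(BJ)/def2-SVP in the gas phase and a barrier is counted from the reactant at its lowest located minimum, unless something else is named. On that footing, the step has a barrier of 27.9 kcal/mol above the reactant at its lowest located minimum, in electronic energy at ωB97M-V/def2-TZVP//B3LYP-D3(BJ)/def2-SVP in the gas phase. The first correction is the zero-point energy, and with it the step carries a barrier of 24.4 kcal/mol above the reactant at its lowest located minimum, in electronic energy with zero-point energy at ωB97M-V/def2-TZVP//B3LYP-D3(BJ)/def2-SVP in the gas phase. The enthalpy of activation is the difference in enthalpy between the saddle point and the reactant. For this step the calculation arrives at a barrier of 24.2 kcal/mol above the reactant at its lowest located minimum, in enthalpy at ωB97M-V/def2-TZVP//B3LYP-D3(BJ)/def2-SVP in the gas phase. Free energy comes next, and the harmonic treatment yields a barrier of 24.5 kcal/mol above the reactant at its lowest located minimum, in free energy (harmonic, 1 atm) at ωB97M-V/def2-TZVP//B3LYP-D3(BJ)/def2-SVP in the gas phase. Treating the low modes after Grimme yields a barrier of 24.6 kcal/mol above the reactant at its lowest located minimum, in free energy (low modes after Grimme, 1 atm) at ωB97M-V/def2-TZVP//B3LYP-D3(BJ)/def2-SVP in the gas phase. The second standard state enters with a barrier of 24.5 kcal/mol above the reactant at its lowest located minimum, in free energy (harmonic, 1 M) at ωB97M-V/def2-TZVP//B3LYP-D3(BJ)/def2-SVP in the gas phase. Its counterpart with the low modes after Grimme is a barrier of 24.6 kcal/mol above the reactant at its lowest located minimum, in free energy (low modes after Grimme, 1 M) at ωB97M-V/def2-TZVP//B3LYP-D3(BJ)/def2-SVP in the gas phase. The same comparison can also be made at the level of the geometries. There, the barrier, counted from the reactant at its lowest located minimum, falls by 3.4 kcal/mol when free energy (harmonic, 1 atm) takes the place of electronic energy at B3LYP-D3(BJ)/def2-SVP in the gas phase.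

From where is the climb counted? Each barrier so far starts from the reactant at its lowest located minimum. The path itself begins at a minimum of its own, and from that point the calculation finds a barrier of 26.5 kcal/mol above the minimum at the reactant end of the path, in electronic energy at ωB97M-V/def2-TZVP//B3LYP-D3(BJ)/def2-SVP in the gas phase.

What remains is the far end of the path. The step shows a reaction energy that comes to 6.2 kcal/mol between the minima at the two ends of the path, in electronic energy at ωB97M-V/def2-TZVP//B3LYP-D3(BJ)/def2-SVP in the gas phase. The geometry level gives a reaction energy that comes to -2.8 kcal/mol between the minima at the two ends of the path, in electronic energy at B3LYP-D3(BJ)/def2-SVP in the gas phase.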